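`C[Si-:7](C)[S@@H+:1]Cc1ccccc1F>>C[SiH:7](C)[S:1]Cc1ccccc1F`

`COc1ccccc1C[S@@H+:1][Si-:7](C)C>>COc1ccccc1C[S:1][SiH:7](C)C`

The pair shown is made of two reactions of a single class: each time, from left to right as drawn, a shift of a hydrogen from sulfur to silicon in the Lewis adduct of a silylene with a single thiol molecule, the second half of the insertion into the S-H bond, computed in the gas phase.

Both reactions have the same reacting core. In each, Si7 carries two methyl groups and is bonded to S1, and S1 is bonded to a methylene carbon joined to a benzene ring. The left-hand side of each reaction is the adduct, with H1 on S1, a formal negative charge on Si7 and a formal positive charge on S1. The right-hand side is a neutral molecule in which Si7 carries the former H1 and S1 has two bonds, one to Si7 and one to the methylene carbon. The right-hand side has the Si7-H1 bond, which is absent on the left-hand side, and the S1-H1 bond is gone. The one group that is changed is the ring substituent: a fluorine atom in the 2-fluorophenyl member, a methoxy group in the 2-methoxyphenyl member. On both sides of each reaction, this group stands on the ring carbon next to the one bearing the methylene carbon. Three carbon atoms lie between it and S1: the methylene carbon and two ring carbons.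

Neither the level nor the medium changes: each number is a reaction energy at B3LYP-D3(BJ)/def2-SVP in the gas phase; one definition serves both members: right-hand side less left-hand side, taken between the reactant and the product, each at its lowest located minimum; the same structures, optimised at B3LYP-D3(BJ)/def2-SVP, are used for both kinds of energy, and the harmonic frequencies come from that level; a difference of 1.0 kcal/mol or less is too close to call; above that, the lower reaction energy is the more negative or less positive one; a molecule's zero-point-corrected energy takes in, beside the electronic energy, the energy that its harmonic vibrations keep at absolute zero. The 2-fluorophenyl member has a reaction energy of -54.1 kcal/mol in electronic energy, the 2-methoxyphenyl member one of -52.3 kcal/mol; the difference comes to 1.8 kcal/mol, and the lower value belongs to the 2-fluorophenyl member. In the zero-point-corrected energy the reaction energy of the 2-fluorophenyl member is -53.2 kcal/mol and that of the 2-methoxyphenyl member -51.4 kcal/mol, so that the 2-fluorophenyl member lies 1.8 kcal/mol lower. The difference, the 2-methoxyphenyl member's reaction energy less the 2-fluorophenyl member's, is what a formal exchange would cost or give: the 2-methoxyphenyl member's reaction forwards together with the 2-fluorophenyl member's backwards. Between electronic energy and the zero-point-corrected energy the shifts in reaction energy are +0.9 kcal/mol for the 2-fluorophenyl member, +0.9 kcal/mol for the 2-methoxyphenyl member; the difference is +1.8 kcal/mol both times: unchanged to the tenth. In this class, where 123 pairs of 117 reactions are counted, the median sizes are 0.8 kcal/mol for the shift of a reaction energy and 0.1 kcal/mol for the change of a difference; in eight pairs out of ten the change stays at 0.2 kcal/mol or less; of 60 pairs with a lower member in electronic energy, that member is still the lower in the zero-point-corrected energy in 54, the other one in none, and the call is too close in 6; this pair is one of the pairs counted for the class. Looking ahead to the next pair of this class, the difference in electronic energy serves as the estimate in the zero-point-corrected energy, to within 0.2 kcal/mol eight times out of ten; the lower member stays the lower in 54 of 60 pairs that can be ranked; one reaction energy alone shifts by 0.8 kcal/mol in the median, at least double the 0.1 kcal/mol of a difference; the accuracy of the harmonic treatment is not what these counts test. In this pair the difference is the same to the tenth at both settings, within the rule's 0.2 kcal/mol; and the 2-fluorophenyl member keeps the lower reaction energy from electronic energy to the zero-point-corrected energy.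

How often such an estimate holds was counted on some computed cases of the class; for further cases it may hold less often.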